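`C[C:7]#[N+:1][CH2-:6].COC(=O)O[CH:5]=[CH2:8]>>COC(=O)O[C@@H:5]1[C:7](C)=[N:1][CH2:6][CH2:8]1`

`[CH:7]#[N+:1][CH2-:6].COC(=O)O[CH:5]=[CH2:8]>>COC(=O)O[C@@H:5]1[CH:7]=[N:1][CH2:6][CH2:8]1`

As drawn, from left to right, either reaction is a 1,3-dipolar cycloaddition of a nitrile ylide to an alkene.

Both the methyl member and the hydrogen member start from the same alkene, methyl vinyl carbonate, in which C5 carries the oxygen of the carbonate group and C8 is the terminal methylene end. The other molecule in each is a nitrile ylide, a chain of C7, N1 and C6: C7 is triply bonded to the positively charged N1, and N1 is singly bonded to C6, a methylene carbon with the negative charge. In both reactions C7-C5 forms and C6-C8 forms, and no bond breaks as drawn. C5-C8 drops to a single bond, and the carbon-nitrogen triple bond of the ylide is drawn as a double bond in the product. The one group that is changed is the substituent on C7: a methyl group in the methyl member, a hydrogen atom in the hydrogen member. It stands directly on an atom that takes a new bond. Each product is a neutral cyclic imine with a five-membered ring. That ring runs C5, C7, N1, C6, C8 and back to C5, with the double bond between C7 and N1 and the carbonate group on C5.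

The zero of both barriers is the separated molecules; electronic energy and the gas phase apply to every barrier here; the geometries come from B3LYP-D3(BJ)/def2-SVP for both levels; two barriers that lie 1.0 kcal/mol or less apart count as too close to call. At M06-2X/def2-TZVP the barrier is 4.8 kcal/mol for the methyl member and 7.1 kcal/mol for the hydrogen member: the two lie 2.3 kcal/mol apart, and the methyl member has the lower barrier. For the methyl member the barrier at ωB97M-V/def2-TZVP is 4.9 kcal/mol, for the hydrogen member it is 7.1 kcal/mol, a gap of 2.2 kcal/mol with the methyl member as the lower. Set against M06-2X/def2-TZVP, ωB97M-V/def2-TZVP moves the methyl member's barrier by +0.1 kcal/mol and the hydrogen member's by 0.0 kcal/mol; the hydrogen member's barrier less the methyl member's makes a gap of +2.3 kcal/mol before the change and of +2.2 kcal/mol after, a move of 0.1 kcal/mol. Taking the counted pairs of the class together, 177 pairs of 187 reactions, a gap moves by 0.2 kcal/mol in the median where a barrier moves by 0.2 kcal/mol (sizes alone), and by 0.4 kcal/mol or less in eight pairs of ten; taken over the 133 pairs whose gap is called at M06-2X/def2-TZVP: the same order at ωB97M-V/def2-TZVP in 129, the other order in none, too close to call in 4; this pair is one of those counted. With a further pair of the class in view, the gap at M06-2X/def2-TZVP stands for the gap at ωB97M-V/def2-TZVP, give or take 0.4 kcal/mol in eight cases of ten; a barrier by itself moves by 0.2 kcal/mol in the median, no further than a gap (0.2 kcal/mol); what is counted is what the change of level does to a pair's gap, not the error of either level. Worked on this pair: a move of 0.1 kcal/mol, within the allowance of 0.4 kcal/mol; the order of the two holds, with the methyl member the lower at M06-2X/def2-TZVP as at ωB97M-V/def2-TZVP.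

How often such an estimate holds was counted on some computed cases of the class; for further cases it may hold less often.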